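`[CH2:4]=[CH:3][CH:8]=[CH2:6].N#CCOC(=O)[CH:2]=[CH2:1]`

Six carbon atoms make up the ring of reacting atoms at the saddle point: C1, C2, C6, C8, C3 and C4. Four of them come from the diene `[CH2:4]=[CH:3][CH:8]=[CH2:6]`, which reacts in its s-cis form, and two from the alkene end of the acrylate `[CH2:1]=[CH:2]C(=O)OCC#N`. The approach is endo.

What has to change within this ring? C4-C1 forms and C6-C2 forms, joining the two methylene ends of the diene to the two alkene carbons. C4-C3 drops to a single bond, C8-C6 drops to a single bond and C1-C2 drops to a single bond. C3-C8 rises to a double bond. The product `N#CCOC(=O)[C@H:2]1[CH2:6][CH:8]=[CH:3][CH2:4][CH2:1]1` is a cyclohexene that carries the ester group, with its cyanomethyl part untouched, on C2.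

All structures, the saddle point and the minima on both sides of it, were optimised at B3LYP-D3(BJ)/def2-SVP in the gas phase. Two other levels were then applied as single points on these same structures. How high is the barrier at the level of the geometries, and what does each of the other two levels make of it?

A convention comes before any energy: energies are given in electronic energy at B3LYP-D3(BJ)/def2-SVP in the gas phase, unless something else is named, and a barrier is counted from the separated molecules.

For the barrier, on the geometries optimised at B3LYP-D3(BJ)/def2-SVP, the saddle point's and those of the minima on both sides, the barrier in electronic energy above the separated molecules in the gas phase comes to 7.3 kcal/mol at B3LYP-D3(BJ)/def2-SVP, 14.3 kcal/mol at ωB97M-V/def2-TZVP and 13.8 kcal/mol at ωB97X-D/6-311+G(d,p).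

What does the reaction release at each of these levels? At the level of the geometries the calculation finds a reaction energy in electronic energy between the separate, relaxed molecules of the two sides at B3LYP-D3(BJ)/def2-SVP in the gas phase that comes to -46.5 kcal/mol. The first set of single points yields a reaction energy in electronic energy between the separate, relaxed molecules of the two sides at ωB97M-V/def2-TZVP//B3LYP-D3(BJ)/def2-SVP in the gas phase that comes to -47.2 kcal/mol. The second set yields a reaction energy in electronic energy between the separate, relaxed molecules of the two sides at ωB97X-D/6-311+G(d,p)//B3LYP-D3(BJ)/def2-SVP in the gas phase that comes to -48.5 kcal/mol.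

How far does each single-point barrier stand from that of the geometries' own level? For the one, going from B3LYP-D3(BJ)/def2-SVP to ωB97M-V/def2-TZVP//B3LYP-D3(BJ)/def2-SVP, in electronic energy in the gas phase, raises the barrier, counted from the separated molecules, by 7.1 kcal/mol. For the other, going from B3LYP-D3(BJ)/def2-SVP to ωB97X-D/6-311+G(d,p)//B3LYP-D3(BJ)/def2-SVP, in electronic energy in the gas phase, raises the barrier, counted from the separated molecules, by 6.5 kcal/mol.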